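`[H]/[N:6]=[CH:2]\C.C[C:4](N)=[CH2:1]`

On the drawing, C4 carries an amino group and a methyl group, C2 carries a methyl group and one hydrogen, N6 carries one hydrogen, and C1 is a methylene end: `[H]/[N:6]=[CH:2]\C.C[C:4](N)=[CH2:1]>>C[C:4]1(N)[NH:6][CH:2](C)[CH2:1]1`.

The steps of one class all share one pattern of changing bonds between the same elements; in this step a carbon-carbon bond forms, a carbon-nitrogen bond forms, a carbon-carbon double bond becomes a single bond and a carbon-nitrogen double bond becomes a single bond; the members are steps that start from two molecules, taken from a public data set and computed anew. The sorting looks at the changing bonds and at which of them share an atom, at nothing beyond in the molecules; the members hold up to 10 non-hydrogen atoms.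

One molecule, `[H]/[N:6]=[CH:2]\C`, is the imine of acetaldehyde, with its double bond between C2 and N6. The other, `[CH2:1]=[C:4](C)N`, is an enamine, with its double bond between C1 and C4. Neither molecule holds a ring as drawn. Each double bond gives one end to each new bond: C1-C2 forms between the two carbons, and C4-N6 forms between the enamine carbon and the imine nitrogen. C4-C1 drops to a single bond, and C2-N6 drops to a single bond. At the saddle point C1, C2, N6 and C4 stand in a ring of four atoms. The product, `C[CH:2]1[CH2:1][C:4](C)(N)[NH:6]1`, is an azetidine, a four-membered ring of three carbons and one nitrogen. C4 now bears two nitrogens, the amino group and ring atom N6, and C1 is now a ring methylene between C2 and C4.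

Gas phase, electronic energies, barriers from the separated molecules; the geometries come from B3LYP-D3(BJ)/def2-SVP. From B3LYP/def2-SVP to B3LYP-D3(BJ)/def2-SVP this step's barrier goes from 49.9 kcal/mol to 43.9 kcal/mol: by -6.0 kcal/mol. Its class, 85 steps computed alike, has a median of -7.2 kcal/mol for that change, with eight of ten from -8.4 kcal/mol to -5.9 kcal/mol: this step lies inside that span. For a next step of this class computed alike, add the class's median to its barrier at B3LYP/def2-SVP and allow 1.3 kcal/mol either way for the barrier at B3LYP-D3(BJ)/def2-SVP: eight of ten or more of the counted steps lay inside. With nothing added this step's barriers at B3LYP/def2-SVP and at B3LYP-D3(BJ)/def2-SVP lie 6.0 kcal/mol apart; adding the median gives 42.7 kcal/mol and leaves 1.2 kcal/mol: within the allowance. This step is one of the 85 steps counted.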